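As drawn, the step is `c1coc([N+:2](=[CH2:1])[CH-:4][C:9]2=[C:7]([CH3:6])CCC2)c1>>c1coc([N:2]([CH3:1])/[CH:4]=[C:9]2/CCC[C:7]2=[CH2:6])c1`. A furan ring sits on N2, which also carries C1, the methylene end, and C4. The carbocycle in the drawing has five members. C4 is joined to C9, a carbon of that ring, and C9 is double-bonded to its ring neighbour C7. C7 bears the methyl group of C6, and that group holds H6. As drawn, from left to right, this step is a [1,6] shift of hydrogen from a methyl group, cis to the dipole on the far carbon of the vinyl group, to the methylene end of a vinyl azomethine ylide, giving an N-methyl-1-aminodiene.

Read from the two sides, H6-C1 forms and H6-C6 breaks. Around them the drawing rewrites the chain: C6-C7 rises to a double bond, C9-C4 rises to a double bond, C7-C9 drops to a single bond and N2-C1 drops to a single bond. The nitrogen ends with three single bonds, to the new methyl group, to the furan ring and to C4. The formal charges of the reactant, plus on N2 and minus on C4, are gone in the product.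

Several things stay open. How far has H6 travelled at the saddle point, and has one of its two bonds come further than the other? Where does that point lie between reactant and product? Does charge build up on H6 or on the carbons at either end of its path? How high is the barrier, and where does the step end?

The two ends of the path hold an H6-C6 distance of 1.12 Å at the reactant end of the path and an H6-C1 distance of 1.10 Å at the product end of the path. Between them, the optimised structure of the saddle point has lengths of 1.58 Å for H6-C1 and 1.24 Å for H6-C6 at the transition state. For progress a common measure is needed: by bond order is meant the Wiberg bond order in the IAO basis, by charge the IAO charge, at B3LYP-D3(BJ)/def2-SVP. The saddle point carries a bond order of 0.30 for H6-C1 at the transition state and a bond order of 0.63 for H6-C6. H6-C1 has made 27% of its change in bond order, and H6-C6 has made 29% of its change in bond order. H6-C6 and H6-C1 are about equally far along at the transition state. In the chain, the same structure has a bond order of 1.24 for C6-C7 at the transition state and a bond order of 1.38 for C9-C4. The two bonds drawn double in the reactant stand at a bond order of 1.43 for C7-C9 and a bond order of 1.20 for N2-C1. The saddle point is early, and along the path the bonds change in one stage.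

On the question of charge, the calculation places 0.13 e on H6 at the reactant end of the path and 0.14 e on H6 at the transition state. The carbon that gives up the hydrogen has -0.39 e on C6 at the reactant end of the path and -0.38 e on C6 at the transition state. The carbon that receives it has -0.33 e on C1 at the reactant end of the path and -0.31 e on C1 at the transition state.

Now the height of the climb. What follows is free energy (harmonic, 1 M) at ωB97M-V/def2-TZVP on geometries from B3LYP-D3(BJ)/def2-SVP in the gas phase, with each barrier counted from the reactant at its lowest located minimum, wherever nothing else is named. On the geometries optimised at B3LYP-D3(BJ)/def2-SVP, the saddle point's and those of the minima on both sides, the barrier in free energy (harmonic, 1 M) above the reactant at its lowest located minimum in the gas phase comes to 1.6 kcal/mol at B3LYP-D3(BJ)/def2-SVP, 2.3 kcal/mol at B3LYP/6-31G(d), 0.4 kcal/mol at PBE0-D3(BJ)/def2-SVP, 2.1 kcal/mol at ωB97X-D/def2-SVP and 4.2 kcal/mol at ωB97M-V/def2-TZVP. Does a continuum medium move it? Going from the gas phase to the SMD (solvation model based on density) continuum model of acetonitrile at B3LYP-D3(BJ)/def2-SVP, in electronic energy, moves the barrier, counted from the reactant at its lowest located minimum, by 0.1 kcal/mol: the two values count as about the same. The step closes with a reaction energy of -32.1 kcal/mol between the reactant and the product, each at its lowest located minimum, in free energy (harmonic, 1 M) at ωB97M-V/def2-TZVP//B3LYP-D3(BJ)/def2-SVP in the gas phase.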